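Look at the drawing with me: `CC(=O)[CH:4]=[N+:6]=[N-:7].CC/[CH:2]=[N:1]/C>>CC[C@H:2]1[C@H:4](C(C)=O)[N:6]=[N:7][N:1]1C`. What sits on the reacting atoms? On the left, C4 carries an acetyl group and a hydrogen, and it is bonded to N6, the middle atom of the chain, with N7 at the end. In the partner, C2 carries an ethyl group and a hydrogen, and it is double-bonded to N1, which carries a methyl group.

The step drawn here, read from left to right, is a 1,3-dipolar cycloaddition of a diazo compound to an imine.

Which bonds have to change? Two bonds form, C4-C2 and N7-N1. C2-N1 drops to a single bond, and C4-N6 drops to a single bond. The product is a five-membered ring of C2, C4, N6, N7 and N1, with the ethyl group on C2, the acetyl group on C4 and the methyl group on N1.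

Where do the geometries come from? The saddle point and the minima on both sides were optimised at B3LYP-D3(BJ)/def2-SVP, and every other level you meet today is a single point on those structures. At the saddle point the reacting atoms form a ring of five atoms, and the carbonyl of the acetyl group is s-trans to the C4-N6 bond.

Two questions are open. How high is the barrier, and how far does the number differ from level to level?

The level is B3LYP-D3(BJ)/def2-SVP in the gas phase, the energies are given in electronic energy and a barrier is counted from the separated molecules, unless something else is named. At the geometry's own level, the calculation yields a 21.2 kcal/mol barrier at B3LYP-D3(BJ)/def2-SVP in the gas phase, in electronic energy, above the separated molecules. For the whole step you have a -20.7 kcal/mol reaction energy at B3LYP-D3(BJ)/def2-SVP in the gas phase, in electronic energy, between the separate, relaxed molecules of the two sides.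

Now take the larger basis set. Here you find a 23.9 kcal/mol barrier at B3LYP-D3(BJ)/def2-TZVP//B3LYP-D3(BJ)/def2-SVP in the gas phase, in electronic energy, above the separated molecules. The step itself comes to a -13.7 kcal/mol reaction energy at B3LYP-D3(BJ)/def2-TZVP//B3LYP-D3(BJ)/def2-SVP in the gas phase, in electronic energy, between the separate, relaxed molecules of the two sides. From B3LYP-D3(BJ)/def2-SVP to B3LYP-D3(BJ)/def2-TZVP//B3LYP-D3(BJ)/def2-SVP the barrier, counted from the separated molecules, rises by 2.7 kcal/mol; both barriers are in electronic energy in the gas phase.

What about a second functional with that basis set? Its saddle point comes out with a 22.0 kcal/mol barrier at PBE0-D3(BJ)/def2-TZVP//B3LYP-D3(BJ)/def2-SVP in the gas phase, in electronic energy, above the separated molecules. The two sides of the step are separated by a -23.9 kcal/mol reaction energy at PBE0-D3(BJ)/def2-TZVP//B3LYP-D3(BJ)/def2-SVP in the gas phase, in electronic energy, between the separate, relaxed molecules of the two sides. From B3LYP-D3(BJ)/def2-SVP to PBE0-D3(BJ)/def2-TZVP//B3LYP-D3(BJ)/def2-SVP the barrier, counted from the separated molecules, moves by 0.8 kcal/mol: the two values count as about the same; both barriers are in electronic energy in the gas phase.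

Two levels remain, and they share a basis set. The first brings a 23.7 kcal/mol barrier at M06-2X/6-311+G(d,p)//B3LYP-D3(BJ)/def2-SVP in the gas phase, in electronic energy, above the separated molecules. Beside it stands a -22.1 kcal/mol reaction energy at M06-2X/6-311+G(d,p)//B3LYP-D3(BJ)/def2-SVP in the gas phase, in electronic energy, between the separate, relaxed molecules of the two sides. From B3LYP-D3(BJ)/def2-SVP to M06-2X/6-311+G(d,p)//B3LYP-D3(BJ)/def2-SVP the barrier, counted from the separated molecules, rises by 2.5 kcal/mol; both barriers are in electronic energy in the gas phase.

And the last one? You read off a 23.7 kcal/mol barrier at ωB97X-D/6-311+G(d,p)//B3LYP-D3(BJ)/def2-SVP in the gas phase, in electronic energy, above the separated molecules. For the step you get a -24.2 kcal/mol reaction energy at ωB97X-D/6-311+G(d,p)//B3LYP-D3(BJ)/def2-SVP in the gas phase, in electronic energy, between the separate, relaxed molecules of the two sides. From B3LYP-D3(BJ)/def2-SVP to ωB97X-D/6-311+G(d,p)//B3LYP-D3(BJ)/def2-SVP the barrier, counted from the separated molecules, rises by 2.5 kcal/mol; both barriers are in electronic energy in the gas phase.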